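Which bonds have to be made and broken in the step `O=C(C(F)(F)F)[C:2]#[N+:3][S-:6].C1CC[C:1](=[O:9])C1>>O=C(C(F)(F)F)[C:2]1=[N:3][S:6][C:1]2(CCCC2)[O:9]1`, named by their atom labels, and what stands at the reacting atoms?

As drawn, from left to right, this step is a 1,3-dipolar cycloaddition of a nitrile sulfide to a carbonyl group.

Two bonds have to be made, C2-O9 between the end carbon of the nitrile sulfide and the carbonyl oxygen of the ketone, and S6-C1 between the sulfur end and the carbonyl carbon. No pair of atoms bonded on the reactant side comes apart on the product side. What is given up lies in two multiple bonds. C2-N3 is drawn triple in the first reactant and double in the product. O9-C1, the carbonyl double bond of the second reactant, drops to a single bond.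

In the first reactant N3 carries a formal positive charge and S6 a formal negative charge. C2 bears a trifluoroacetyl group, attached through its carbonyl carbon. The second reactant is cyclopentanone, a five-membered carbon ring in which C1 is the carbonyl carbon and O9 the carbonyl oxygen. The product is one molecule with a new five-membered ring made up of C2, N3, S6, C1 and O9. C1 is a spiro centre, shared by this new ring and the carbon ring of the ketone. The product is drawn with no formal charges.

The two reaction energies told here are taken between the separate, relaxed molecules of the two sides, as the product side's energy less the reactant side's; in this class two molecules become one; energies, geometries and harmonic frequencies alike come from B3LYP-D3(BJ)/def2-SVP, gas phase. This step's reaction energy: -31.4 kcal/mol in electronic energy, -28.2 kcal/mol with zero-point energy; the correction is +3.2 kcal/mol. Zero-point energy is what vibrations hold even at absolute zero; one molecule made from two has more vibrations than the two had together. For the 22,029 computed steps of whatever class in which two molecules become one, the largest with 28 non-hydrogen atoms, +4.5 kcal/mol is the median correction, and from +3.4 kcal/mol to +5.6 kcal/mol lie four in five; for a similar step of a class not counted here: add 4.5 kcal/mol to its electronic reaction energy; margin 1.1 kcal/mol. That margin comes from the classes counted, most of them cycloadditions, and holds less often outside them. +3.7 kcal/mol is the median correction of 63 counted steps of this one class; four in five of them lie from +3.1 kcal/mol to +4.6 kcal/mol; the step told here stands inside that range. The reaction energy with zero-point energy of a further step of this class is estimated by its electronic reaction energy plus 3.7 kcal/mol, the margin being 0.9 kcal/mol (how far that range reaches from its median); both margins are on the correction between the two kinds of energy, neither on the level's own error. For this step the coarser estimate is -26.9 kcal/mol, the computed value -28.2 kcal/mol: 1.3 kcal/mol away, outside the coarser rule's margin of 1.1 kcal/mol. The class's rule, worked likewise: -31.4 kcal/mol plus 3.7 kcal/mol gives -27.7 kcal/mol, 0.5 kcal/mol from the computed -28.2 kcal/mol, inside the class's margin of 0.9 kcal/mol; of the two the class's rule lands nearer. For steps of this kind the more reliable ωB97M-V/def2-TZVP puts the electronic reaction energy about 10 kcal/mol lower than B3LYP-D3(BJ)/def2-SVP does, which would make it about -41 kcal/mol for this step.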